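Let us start from what stands on the board, the step as drawn: `F[C:6]([CH:3]=[CH2:2])=[CH2:4].c1cc(C[CH:7]=[O:8])ccn1>>F[C:6]1=[CH:3][CH2:2][O:8][C@@H:7](Cc2ccncc2)[CH2:4]1` On the left, a fluorine sits on C6. That carbon also carries the methylene end C4 through a double bond and is joined to C3, which is double-bonded to the methylene end C2. In the other molecule, the aldehyde carbon C7 bears a double bond to O8, and one methylene group links C7 to the pyridine ring, at the ring carbon opposite the nitrogen.

As drawn, from left to right, this step is a hetero-Diels-Alder reaction of a diene with a heterodienophile.

Two bonds form: C4-C7 and C2-O8. The drawn product has a six-membered ring made of C6, C3, C2, O8, C7 and C4, with the fluorine still on C6. Reading across the arrow, C6-C3 rises to a double bond, while C4-C6, C3-C2 and C7-O8 each drop to a single bond.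

At the saddle point, the reacting atoms form a ring of six atoms, and the transition state is exo. That saddle point and the minima on both sides were optimised at B3LYP-D3(BJ)/def2-SVP, and every other level we write up is a single point on those structures. Two questions are open for us. How high is the barrier at the level of the geometry, and how far does that number differ at the other levels?

Energies are given in electronic energy at B3LYP-D3(BJ)/def2-SVP in the gas phase and a barrier is counted from the separated molecules, unless something else is named. For the level of the geometry, we write down a barrier that comes to 17.2 kcal/mol in electronic energy above the separated molecules at B3LYP-D3(BJ)/def2-SVP in the gas phase. Beside it on the board goes a -28.6 kcal/mol reaction energy in electronic energy between the separate, relaxed molecules of the two sides at B3LYP-D3(BJ)/def2-SVP in the gas phase.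

Now we take one basis set after another, starting with B3LYP-D3(BJ)/6-31G(d). Here the calculation arrives at a barrier that comes to 15.9 kcal/mol in electronic energy above the separated molecules at B3LYP-D3(BJ)/6-31G(d)//B3LYP-D3(BJ)/def2-SVP in the gas phase. The other side of the ledger is a -28.7 kcal/mol reaction energy in electronic energy between the separate, relaxed molecules of the two sides at B3LYP-D3(BJ)/6-31G(d)//B3LYP-D3(BJ)/def2-SVP in the gas phase. What is the shift? Going from B3LYP-D3(BJ)/def2-SVP to B3LYP-D3(BJ)/6-31G(d)//B3LYP-D3(BJ)/def2-SVP, in electronic energy in the gas phase, lowers the barrier, counted from the separated molecules, by 1.3 kcal/mol.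

What do we find with B3LYP-D3(BJ)/def2-TZVP? This single point carries a barrier that comes to 21.0 kcal/mol in electronic energy above the separated molecules at B3LYP-D3(BJ)/def2-TZVP//B3LYP-D3(BJ)/def2-SVP in the gas phase. We add a -21.8 kcal/mol reaction energy in electronic energy between the separate, relaxed molecules of the two sides at B3LYP-D3(BJ)/def2-TZVP//B3LYP-D3(BJ)/def2-SVP in the gas phase. Going from B3LYP-D3(BJ)/def2-SVP to B3LYP-D3(BJ)/def2-TZVP//B3LYP-D3(BJ)/def2-SVP, in electronic energy in the gas phase, raises the barrier, counted from the separated molecules, by 3.8 kcal/mol.

Then we turn to the functionals, and B3LYP/def2-SVP is our next column. Its entry is a barrier that comes to 26.2 kcal/mol in electronic energy above the separated molecules at B3LYP/def2-SVP//B3LYP-D3(BJ)/def2-SVP in the gas phase. Under that we note a -21.7 kcal/mol reaction energy in electronic energy between the separate, relaxed molecules of the two sides at B3LYP/def2-SVP//B3LYP-D3(BJ)/def2-SVP in the gas phase. Going from B3LYP-D3(BJ)/def2-SVP to B3LYP/def2-SVP//B3LYP-D3(BJ)/def2-SVP, in electronic energy in the gas phase, raises the barrier, counted from the separated molecules, by 9.0 kcal/mol.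

The remaining column belongs to PBE0-D3(BJ)/def2-TZVP. There we have a barrier that comes to 17.7 kcal/mol in electronic energy above the separated molecules at PBE0-D3(BJ)/def2-TZVP//B3LYP-D3(BJ)/def2-SVP in the gas phase. Its partner entry is a -32.1 kcal/mol reaction energy in electronic energy between the separate, relaxed molecules of the two sides at PBE0-D3(BJ)/def2-TZVP//B3LYP-D3(BJ)/def2-SVP in the gas phase. Going from B3LYP-D3(BJ)/def2-SVP to PBE0-D3(BJ)/def2-TZVP//B3LYP-D3(BJ)/def2-SVP, in electronic energy in the gas phase, moves the barrier, counted from the separated molecules, by 0.5 kcal/mol: the two values count as about the same.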